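Notes to self on one cycloaddition, forecast against calculation. What the forecaster could see: the drawn structures, the list of bonds that change, the method and the medium. What it could not see: any energy, any length, any bond order from the calculation.

The structures come first. Partner A is `[CH:7]#[N+:3][O-:9]`, which bears N3, C7 and O9, and partner B is `C=CC(=O)[CH:2]=[CH2:5]`, which bears C2 and C5. The labelled reaction is `[CH:7]#[N+:3][O-:9].C=CC(=O)[CH:2]=[CH2:5]>>C=CC(=O)[C@H:2]1[O:9][N:3]=[CH:7][CH2:5]1`. As drawn, C7-C5 forms and O9-C2 forms, and nothing is marked as breaking. The product `C=CC(=O)[C@@H:2]1[CH2:5][CH:7]=[N:3][O:9]1` carries a ring of five atoms as drawn, with the second vinyl group and the ketone untouched outside it. C2 is the alkene carbon joined to the carbonyl carbon, and C5 is the terminal methylene end.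

Now the forecaster's line of thought. The forecaster reasoned that the ketone next to C2 pulls electron density out of the alkene. It reasoned that the filled orbital of the dipole and the empty orbital of the alkene would then be the pair that counts. The forecaster argued that this pairing should push bonding toward the terminal carbon C5, attacked by C7. On the lengths, it expected a carbon-carbon distance clearly shorter than the carbon-oxygen distance at the saddle point. The forecaster thought that the s-cis arrangement would keep conjugation intact, and it expected no great cost from that. For the barrier, the forecaster assumed a fast and strongly exothermic addition from the complex. The forecaster concluded that the saddle point should lie early, since it pictured both forming bonds as still long there.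

On to the computed geometry. At the saddle point the reacting atoms form a ring of five atoms, with the ketone carbonyl s-cis to the reacting double bond, and the optimised structure has C7-C5 at 2.15 Å at the transition state. The forecast of 2.18 Å for C7-C5 was 0.03 Å too long, which counts as a hit. The other contact to check is the one from oxygen, where the same structure shows O9-C2 at 2.48 Å. For this distance, the forecast of 2.40 Å for O9-C2 was 0.08 Å too short, which counts as a hit.

The vibration that carries the system over the top appears as a single imaginary frequency of 403i cm-1.

Next question: how high is the climb? A convention is needed for that: the level is ωB97X-D/def2-TZVP//B3LYP-D3(BJ)/def2-SVP in the gas phase and the energies are given in electronic energy, unless something else is named; a barrier is counted from the complex of the two partners. The calculation finds a 14.6 kcal/mol barrier in electronic energy above the complex of the two partners at ωB97X-D/def2-TZVP//B3LYP-D3(BJ)/def2-SVP in the gas phase. The blind forecast of 11.5 kcal/mol for the barrier in electronic energy above the complex of the two partners at ωB97X-D/def2-TZVP//B3LYP-D3(BJ)/def2-SVP in the gas phase was 3.1 kcal/mol too low. Beyond the saddle point the path ends with a -42.1 kcal/mol reaction energy in electronic energy between the minima at the two ends of the path at ωB97X-D/def2-TZVP//B3LYP-D3(BJ)/def2-SVP in the gas phase.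

Last question: where on the way from reactants to product does the saddle point sit? Definitions for my later self: charges are IAO charges and bond orders are Wiberg bond orders in the IAO basis, at B3LYP-D3(BJ)/def2-SVP. Bond by bond, C7-C5 has made 32% of its change in bond order at the transition state, and O9-C2 has made 17% of its change in bond order. Averaged, the two forming bonds have made 24% of their change in bond order on average. As to position, the blind forecast that the transition state would be early holds: this is an early transition state.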